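From `O=[C:6]([CH:2]=[N+:1]=[N-:9])[CH2:5]COC(F)(F)F>>[N:9]#[N:1].O=[C:6]=[CH:2][CH2:5]COC(F)(F)F`, the bonds to make and break can be named straight away: C5-C2 has to form, and C5-C6 and C2-N1 have to break.

As drawn, from left to right, this step is a Wolff rearrangement.

The starting material, `[N-:9]=[N+:1]=[CH:2][C:6](=O)[CH2:5]COC(F)(F)F`, is a diazo ketone with a short fluorinated tail. C6 is the carbonyl carbon, and three atoms are attached to it: the carbonyl oxygen, the diazo carbon C2 and the methylene carbon C5. C2 bears one hydrogen and the diazo group, drawn with a plus charge on N1 and a minus charge on N9. C5 bears two hydrogens and one further methylene group, and that group is joined through an ether oxygen to the trifluoromethyl group. This tail appears unchanged on both sides of the arrow, and the carbonyl oxygen stays on C6. One molecule goes in and two come out, and every atom of the reactant is found in those two products.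

On the nitrogen side, C2-N1 breaks, and N1 and N9 come away as dinitrogen, `[N:9]#[N:1]`. N1-N9 is now a triple bond, and both formal charges are gone. On the carbon side, C5-C6 breaks, the new bond C5-C2 forms, and C6-C2 rises to a double bond. The organic product, `O=[C:6]=[CH:2][CH2:5]COC(F)(F)F`, is a ketene: C6 now bears only the oxygen and C2, through two double bonds, and C2 bears its hydrogen and C5, with the tail still on C5.

Electronic energies in the gas phase, barriers from the reactant at its lowest located minimum; both levels on geometries from B3LYP-D3(BJ)/def2-SVP.

At B3LYP/def2-SVP this step's barrier is 44.9 kcal/mol, at B3LYP-D3(BJ)/def2-SVP 44.9 kcal/mol: a move by 0.0 kcal/mol.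

The 97 steps of its class computed alike show 0.0 kcal/mol in the median for that change, eight of ten between -0.7 kcal/mol and +0.8 kcal/mol: this step lies inside that span.

A small median move, 0.0 kcal/mol: on a next step of this class computed alike allow for 0.8 kcal/mol around the barrier at B3LYP/def2-SVP with the median added: so near the sum came to the barrier at B3LYP-D3(BJ)/def2-SVP in eight of ten or more of these steps.

For this step too the sum came within the allowance: 44.9 kcal/mol, 0.0 kcal/mol from its barrier at B3LYP-D3(BJ)/def2-SVP. On the same geometries the more reliable ωB97M-V/def2-TZVP gives this step a barrier of 34.7 kcal/mol.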